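At the reactant end of the path, with every bond still as drawn on the left, stand the two partners, and the whole change reads `C[C:8]#[C:2][CH2:9][B:7]1OCCO1.FC[CH:5]=[O:1]>>C[C:8](=[C:2]=[CH2:9])[C@@H:5](CF)[O:1][B:7]1OCCO1`. As drawn, from left to right, this step is a propargylboration of an aldehyde, in which the far end of the triple bond takes the carbonyl carbon over a ring of six.

Take the left partner. C8 and C2 are joined by a triple bond, C8 carries a methyl group, and C2 is bonded to the methylene carbon C9. C9 in turn holds B7, and B7 sits in a five-membered ring with two oxygen atoms and two carbon atoms. In the right partner, an aldehyde, C5 bears one hydrogen, is double-bonded to O1 and carries a fluoromethyl group.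

Comparing the two sides of the drawing, two bonds form, C8-C5 and B7-O1, and one breaks, C9-B7. C2-C9 rises to a double bond, O1-C5 drops to a single bond, and C8-C2, triple on the left, stands as a double bond on the right. On the right, C2 sits between two double bonds, one to C8 and one to C9. B7 keeps its five-membered ring and is now bonded to O1, while C5 carries O1, a hydrogen, the fluoromethyl group and C8. C9 ends as a terminal methylene carbon.

The setting, unless another is named: electronic energy, B3LYP-D3(BJ)/def2-SVP, the gas phase, with a barrier measured from the complex of the two partners. The bond orders are of Wiberg's kind, in the IAO basis. The bonds to watch along the path are C8-C5, B7-O1 and C9-B7. At 50% of the stretch of the path in which the bonds change, the electronic energy at B3LYP-D3(BJ)/def2-SVP in the gas phase is 10.2 kcal/mol above the complex of the two partners, with C8-C5 at 2.34 Å (bond order 0.22), B7-O1 at 1.57 Å (0.65), C9-B7 at 1.69 Å (0.73).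

Where does the transition state lie? The transition state comes at 56% of the stretch of the path in which the bonds change. Judged by how far the bond changes have come at the transition state, 41% on average (under 40% early, over 60% late), the transition state is central; the per cent of the stretch says where it lies on the way, which is another measure.

How high is the climb to it? The calculation gives a barrier of 10.6 kcal/mol at B3LYP-D3(BJ)/def2-SVP in the gas phase, in electronic energy, above the complex of the two partners, and beside it stands a barrier of 13.4 kcal/mol at ωB97M-V/def2-TZVP//B3LYP-D3(BJ)/def2-SVP in the gas phase, in electronic energy, above the complex of the two partners.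

The two new bonds join different atoms: C8-C5 links carbon to carbon, and B7-O1 links boron to oxygen. Which of them has come further at the transition state? B7-O1 is further along than C8-C5 at the transition state.

The atom B7 belongs to B7-O1 and to C9-B7. Do these two change together or one after the other? Along the path B7-O1 changes before C9-B7. B7-O1 reaches half of its change at 42% of the stretch of the path in which the bonds change, and C9-B7 reaches half of its change at 69% of that stretch. The path runs in one stage.

Now C9-B7, B7-O1 and C8-C5 once more. At 99% of the stretch of the path in which the bonds change, the electronic energy at B3LYP-D3(BJ)/def2-SVP in the gas phase is 19.3 kcal/mol below the complex of the two partners, with C8-C5 at 1.55 Å (bond order 0.93), B7-O1 at 1.37 Å (1.08), C9-B7 at 2.42 Å (0.09). At 99% of that stretch the path is not yet at its end: the energy there lies 15.0 kcal/mol above the minimum at the product end of the path. The step has a reaction energy of -34.3 kcal/mol at B3LYP-D3(BJ)/def2-SVP in the gas phase, in electronic energy, between the minima at the two ends of the path.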